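How far along its path does the saddle point of this step lie, and where does that put it among steps of its kind?

Start at the reactant end of the path, before any bond has started to change, where two separate molecules stand side by side. One is `C/[N+:4]([CH2-:5])=[CH:2]\C#N`, the other `CC(C)(C)[C:6]#[CH:8]`. The path ends at a single molecule, `CC(C)(C)[C:6]1=[CH:8][CH2:5][N:4](C)[C@@H:2]1C#N`. The step drawn here, read from left to right, is a 1,3-dipolar cycloaddition of an azomethine ylide to an alkyne.

Let us walk through the atoms one at a time. In the azomethine ylide, three atoms in a row take part: C2, N4 and C5. The atom in the middle, N4, carries the formal positive charge and a methyl group, and it is drawn with a double bond to C2 and a single bond to C5. C5 is a methylene end with the formal negative charge. C2, at the other end, holds one hydrogen and a cyano group, so the cyano carbon is bonded straight to it.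

In the alkyne, the two atoms that react are C6 and C8, joined by the triple bond. C6 carries the tert-butyl group. C8 is the terminal carbon and bears one hydrogen.

Now read the two sides against each other. Two bonds form. C2-C6 joins the carbon with the cyano group to the carbon with the tert-butyl group. C5-C8 joins the methylene end to the carbon with the hydrogen. None of the drawn bonds breaks. C6-C8 is a triple bond in the alkyne and stands as a double bond in the product. N4 ends with three single bonds, to its methyl group, to C2 and to C5, and both formal charges are gone.

The product holds a five-membered ring made of C2, C6, C8, C5 and N4, with its one double bond between C6 and C8. The cyano group stays on C2, which is now a stereocentre, drawn with one configuration, and which has N4 and C6 as its ring neighbours. C8 keeps its hydrogen, and C5 is a methylene group between N4 and C8. So the tert-butyl group and the cyano group end up on neighbouring ring atoms, C6 and C2.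

How far a bond has come means the share that it has made of its change in Wiberg bond order between the path's two ends; energies are electronic, at B3LYP-D3(BJ)/def2-SVP, in the gas phase, counted from the complex of the two partners. The barrier comes to 7.8 kcal/mol, the reaction energy to -60.4 kcal/mol. The saddle point in numbers: C2-C6 2.62 Å (bond order 0.18) and C5-C8 2.32 Å (bond order 0.26). On the mean the two forming bonds have come 22% of their way at the saddle point; the 123 steps of its class computed alike show a median of 21%, eight of ten between 15% and 23%: this step lies at the upper edge of that span. These steps split at their median reaction energy, -67.2 kcal/mol: the more downhill half has its saddle points at a median of 19%, the other half at 22%: in this class the bonds have come less far at the saddle points of the more downhill steps; this step is of the less downhill half. Three classes, computed alike and ordered by their median reaction energies, each with that median and, behind it, the median of how far the bonds have come at its saddle points: this step's class, 123 steps: -67.2 kcal/mol, 21%; a hetero-Diels-Alder reaction of a heterodiene with an alkene, 165 steps: -29.0 kcal/mol, 35%; a retro-hetero-Diels-Alder loss of carbon dioxide from a 3,6-dihydro-2-pyranone to a diene, 409 steps: -0.4 kcal/mol, 53%.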